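One starting molecule, `COC[C:5]1=[CH:4][C@H:3]2O[C@@H:8]1[CH:9]=[CH:6]2`, can come apart in two ways. Its skeleton is a six-membered carbon ring spanned by an oxygen bridge. The bridgehead carbons C3 and C8 carry that oxygen, and two carbon bridges join them. C4 and C5 make up one bridge, with a double bond between them and a methoxymethyl group on C5. C6 and C9 make up the other, with a double bond and hydrogen on both carbons. Each path removes one of these carbon bridges as an alkyne and leaves the other, with the oxygen and both bridgeheads, as a furan ring. At C3 the fork lies between the bonds to C4 and C6; at C8 it lies between the bonds to C5 and C9.

On path 2 the substituted bridge departs, and C3-C4 and C8-C5 break: `COC[C:5]1=[CH:4][C@H:3]2O[C@@H:8]1[CH:9]=[CH:6]2>>COC[C:5]#[CH:4].o1[cH:3][cH:6][cH:9][cH:8]1`. The alkyne keeps the methoxymethyl group here, and the furan ring carries only hydrogens. On path 1 the unsubstituted bridge departs, and C3-C6 and C8-C9 break: `COC[C:5]1=[CH:4][C@@H:3]2O[C@H:8]1[CH:9]=[CH:6]2>>COC[c:5]1[cH:4][cH:3]o[cH:8]1.[CH:6]#[CH:9]`. The alkyne is now acetylene, `[CH:6]#[CH:9]`, and the methoxymethyl group stays on the furan ring, `COC[c:5]1[cH:4][cH:3]o[cH:8]1`. The drawings of the starting molecule for the two paths are mirror images, but either enantiomer can take either path. Each path breaks two carbon-carbon bonds and makes none, and the bonds to the bridging oxygen stay in place on both. The double bond of the departing bridge, C5-C4 on path 2 and C9-C6 on path 1, is drawn triple in the product.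

Progress along a breaking bond is measured here through its bond order, and the bond orders are of Wiberg's kind, in the IAO basis, at B3LYP-D3(BJ)/def2-SVP. Two questions stay open. How far have the two breaking bonds of each path come at its transition state? And how high is each barrier above the common starting molecule?

Path 2 comes to its transition state with lengths of 2.10 Å for C3-C4 and 2.19 Å for C8-C5 at the transition state of path 2. C3-C4 has made 57% of its change in bond order, and C8-C5 has made 61% of its change in bond order. Path 1 stretches the corresponding pair on the other bridge, and its optimised transition state has lengths of 2.19 Å for C3-C6 and 2.13 Å for C8-C9 at the transition state of path 1. C3-C6 has made 61% of its change in bond order, and C8-C9 has made 59% of its change in bond order.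

The energies of these two saddle points come next, and what follows is electronic energy at ωB97M-V/def2-TZVP on geometries from B3LYP-D3(BJ)/def2-SVP in the gas phase wherever nothing else is named, with each barrier counted from the reactant at its lowest located minimum. Set side by side, the barrier in electronic energy above the reactant at its lowest located minimum at ωB97M-V/def2-TZVP//B3LYP-D3(BJ)/def2-SVP in the gas phase on path 2, 41.4 kcal/mol, and that on path 1, 41.9 kcal/mol, are about the same. For the gap between the two, the barrier in electronic energy above the reactant at its lowest located minimum at ωB97M-V/def2-TZVP//B3LYP-D3(BJ)/def2-SVP in the gas phase of path 1 and that of path 2 lie 0.5 kcal/mol apart, which counts as about the same. Path 2 and path 1 lie too close to name a winner.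

What can be said about the two transition states themselves? Where along its path does each one stand? The transition state is central in both paths. Do the two breaking bonds of a path keep pace with each other? At the transition state of path 1, C3-C6 and C8-C9 are about equally far along. Of the four bonds in question, only C8-C5 ends at the carbon that bears the methoxymethyl group. Within each transition state, which of the two stretched bonds has the greater length? C8-C5 at the transition state of path 2, 2.19 Å, is longer than C3-C4, 2.10 Å, and C3-C6 at the transition state of path 1, 2.19 Å, is longer than C8-C9, 2.13 Å.

The product sides differ in where the methoxymethyl group ends up, on the alkyne or on the furan ring. What energy of reaction goes with each pair of products? The reaction energy in electronic energy between the separate, relaxed molecules of the two sides at ωB97M-V/def2-TZVP//B3LYP-D3(BJ)/def2-SVP in the gas phase on path 2, 15.5 kcal/mol, and that on path 1, 16.2 kcal/mol, are about the same.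

How far does the gap between the barriers hang on the method? The barrier in electronic energy above the reactant at its lowest located minimum at B3LYP-D3(BJ)/def2-SVP in the gas phase on path 2, 36.3 kcal/mol, and that on path 1, 37.1 kcal/mol, are about the same.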